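Start with what sits on the reacting atoms. The alkene `[CH2:2]=[C:7](C)C(=O)N(C)C` has an unsubstituted methylene end, C2, and a fully substituted carbon, C7, which carries a methyl group and the carbonyl carbon of a dimethylamide group. The oxidant is the peracid `C[C:1](=[O:3])[O:10][OH:8]`. Its outer oxygen O8 carries the hydrogen H8 and is tied through O10 to the acyl carbon C1, whose carbonyl oxygen is O3. The products are the epoxide `CN(C)C(=O)[C@@]1(C)CO1` and the acid `CC(=O)O`.

From the drawings the bookkeeping is simple. O8 is handed to the alkene: C2-O8 forms and C7-O8 forms, which closes a three-membered ring. The peroxide link O8-O10 breaks. The hydrogen moves within the peracid: O8-H8 breaks and H8-O3 forms. In the acid as drawn, O10 has become the carbonyl oxygen and O3 the hydroxyl oxygen. C2-C7 drops to a single bond.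

What would one expect from the structures alone? The forecaster reasoned that the amide carbonyl pulls electron density out of the double bond, that this should make the alkene a poorer partner for O8, and that the methyl group on C7 would make up for part of it. It therefore expected a barrier above that of a plain alkyl alkene. The forecaster thought that O8 would come closest to the open end C2, so that C2-O8 should develop ahead of the hydrogen transfer. The forecaster pictured O8-H8 as still intact at the top of the hill, with the hydrogen expected to cross to O3 only once the peroxide link had largely parted. From this it expected a path with one transition state but a second phase behind it, that is, two stages. The forecaster argued that the weakened alkene should push the transition state back while the peroxide link would be only partly stretched there, so its guess for the position was central.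

Now the path itself. Two conventions come before the numbers: by bond order is meant the Wiberg bond order in the IAO basis, by charge the IAO charge, and what follows is electronic energy at B3LYP-D3(BJ)/def2-SVP in the gas phase wherever nothing else is named, with each barrier counted from the complex of the two partners.

At the reactant end, look at how O8 stands over the two alkene carbons and at where H8 is. 1% into the stretch of the path in which the bonds change, the electronic energy at B3LYP-D3(BJ)/def2-SVP in the gas phase stands at 8.6 kcal/mol above the complex of the two partners; C2-O8 is 2.37 Å long (bond order 0.06), C7-O8 is 2.58 Å long (0.04), H8-O3 is 1.74 Å long (0.10), O8-H8 is 0.99 Å long (0.75), O8-O10 is 1.48 Å long (0.91).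

Where is the top of the hill? The transition state comes at 36% of the stretch of the path in which the bonds change. The climb to it is a barrier in electronic energy above the complex of the two partners at B3LYP-D3(BJ)/def2-SVP in the gas phase that comes to 17.4 kcal/mol. On the same geometries, the second method has a barrier in electronic energy above the complex of the two partners at ωB97M-V/def2-TZVP//B3LYP-D3(BJ)/def2-SVP in the gas phase that comes to 27.8 kcal/mol. On the height of the hill, the blind forecast of 22.0 kcal/mol for the barrier in electronic energy above the complex of the two partners at B3LYP-D3(BJ)/def2-SVP in the gas phase came out 4.6 kcal/mol too high. The blind forecast that the transition state would be central does not hold: judged by how far the bond changes have come, the transition state is early.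

Beyond the top, the things to watch are the peroxide link, the two carbon-oxygen contacts and the hydrogen. 52% into the stretch of the path in which the bonds change, the electronic energy at B3LYP-D3(BJ)/def2-SVP in the gas phase stands at 14.7 kcal/mol above the complex of the two partners; C2-O8 is 1.80 Å long (bond order 0.56), C7-O8 is 2.14 Å long (0.32), H8-O3 is 1.59 Å long (0.19), O8-H8 is 1.03 Å long (0.68), O8-O10 is 1.99 Å long (0.32).

Which bonds go when? For the peroxide link and the hydrogen, along the path O8-O10 changes before O8-H8. The two bonds to H8 can be asked about as a pair: along the path H8-O3 and O8-H8 change together. Turning to the sequence at the methylene end: the blind forecast that C2-O8 would change before O8-H8 along the path holds: along the path O8-H8 lags behind C2-O8. As for the shape of the whole path, the forecast that the path would run in two stages does not hold: along the path the bonds change in one stage.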